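`C[CH:8]=[C:3]=O.c1csc([CH:1]=[O:4])c1>>C[C@@H:8]1[C:3](=O)[O:4][C@H:1]1c1cccs1`

`O=[C:3]=[CH:8]F.c1csc([CH:1]=[O:4])c1>>O=[C:3]1[C@H:8](F)[C@@H:1](c2cccs2)[O:4]1`

The pair shown is made of two reactions of a single class: from left to right as drawn, a [2+2] cycloaddition of a ketene with a carbonyl compound to a beta-lactone each time.

The methyl member and the fluoro member share their aldehyde, in which the carbonyl carbon C1 carries a thiophene ring and is double-bonded to O4. In each reaction the left-hand side holds two separate molecules, this aldehyde and a ketene. In the ketene, C8 is double-bonded to C3, and C3 is double-bonded to an oxygen atom. The right-hand side of each reaction holds one molecule, a beta-lactone, whose ring has four atoms: three carbons and one oxygen. The ring runs from C8 to C3, on to O4, on to C1 and back to C8. Two bonds are present on the right-hand side that the left-hand side lacks: C8-C1 forms and C3-O4 forms. C8-C3 drops to a single bond, and C1-O4 drops to a single bond. The one group that is changed stands on C8: a methyl group in the methyl member, a fluoro group in the fluoro member. On both sides of each reaction the group sits directly on C8, an atom whose bonds change. It is separated from C3 by C8 alone on both sides. On the right-hand side, C8 alone also separates it from C1.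

The four reaction energies are electronic energies, computed at B3LYP-D3(BJ)/def2-SVP; for both members the reaction energy is taken between the separate, relaxed molecules of the two sides, right-hand side less left-hand side; which member has the lower, that is the more negative, reaction energy is said only for differences above 1.0 kcal/mol; in the solvent model no structure is relaxed again: reactants and products stand as optimised in the gas phase.

In the gas phase the methyl member shows a reaction energy of -28.2 kcal/mol, the fluoro member one of -38.0 kcal/mol, so that the fluoro member lies 9.8 kcal/mol lower.

The methyl member has a reaction energy of -28.7 kcal/mol in a conductor-like polarizable continuum model of acetonitrile, the fluoro member one of -37.8 kcal/mol; the two differ by 9.1 kcal/mol, with the fluoro member the lower.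

The fluoro member's reaction energy less the methyl member's equals the energy of an exchange on paper, in which the fluoro member's reaction runs forwards and the methyl member's backwards.

On going from the gas phase to the conductor-like model of acetonitrile the reaction energy of the methyl member shifts by -0.5 kcal/mol, the one of the fluoro member by +0.2 kcal/mol; with its sign, the difference is -9.8 kcal/mol before and -9.1 kcal/mol after the change, 0.7 kcal/mol apart.

For 461 pairs from 357 reactions of the class, the median shift of a reaction energy is 0.5 kcal/mol in size, the median change of a difference 0.3 kcal/mol; eight in ten differences change by 0.8 kcal/mol or less; ranking is possible in the gas phase for 393 pairs: in the conductor-like model of acetonitrile the ranking comes out the same in 383, opposite in none, too close to call in 10; this pair was itself counted.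

In the case of one more pair from this class, take the difference as it stands in the gas phase and use that value in the conductor-like model of acetonitrile: eight pairs out of ten stay within 0.8 kcal/mol; the ranking is kept in 383 of 393 ranked pairs; one reaction energy alone shifts by 0.5 kcal/mol in the median, more than the 0.3 kcal/mol of a difference but short of double; the accuracy of the continuum model is not what these counts test.

This pair's own difference changes by 0.7 kcal/mol between the two settings, within the rule's 0.8 kcal/mol; the ranking is the same both times: the fluoro member lies lower in the gas phase and in the conductor-like model of acetonitrile.

How often such an estimate holds was counted on some computed cases of the class; for further cases it may hold less often.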